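`CC(C)(C1CCC1)[C:4]#[CH:3].Cl[B:7](Cl)[Cl:9]`

The alkyne in this case is terminal. C3 carries one hydrogen beyond its triple bond to C4, whereas C4 is joined to a fully substituted carbon. That carbon bears two methyl groups and a cyclobutyl group, whose ring has four members. The other partner is boron trichloride, in which B7 holds three chlorine atoms. These three are alike as drawn, and the label Cl9 marks the one that moves. The reaction as drawn is `CC(C)(C1CCC1)[C:4]#[CH:3].Cl[B:7](Cl)[Cl:9]>>CC(C)(C1CCC1)/[C:4](=[CH:3]/[Cl:9])[B:7](Cl)Cl`

The step drawn here, read from left to right, is a haloboration of an alkyne, boron and the halogen adding to one side over four centres.

Reading across the arrow, B7 ends up on C4 and Cl9 on C3, with the other two chlorine atoms staying on boron. So C4-B7 forms, C3-Cl9 forms and B7-Cl9 breaks: two bonds form and one breaks in the same step. The carbon-carbon triple bond of the left side is drawn as a double bond on the right. The hydrogen on C3 stays where it is, and the carbon bearing the methyl groups is joined to C4 on both sides of the arrow.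

Following this along the path calls for two conventions. Unless something else is named, barriers are counted from the complex of the two partners and given in electronic energy, in the gas phase, at B3LYP-D3(BJ)/def2-SVP. Throughout, the bond orders are of Wiberg's kind, in the IAO basis.

The atoms to watch are C4 and B7, and with them Cl9 and C3. 25% into the stretch of the path in which the bonds change, the electronic energy at B3LYP-D3(BJ)/def2-SVP in the gas phase stands at 16.0 kcal/mol above the complex of the two partners; C4-B7 is 2.06 Å long (bond order 0.32), C3-Cl9 is 2.73 Å long (0.01), B7-Cl9 is 1.82 Å long (1.01).

Where does the transition state lie? 51% of the stretch of the path in which the bonds change lies before the transition state. And how high does it stand? The climb to it comes out as a 19.6 kcal/mol barrier above the complex of the two partners, in electronic energy at B3LYP-D3(BJ)/def2-SVP in the gas phase. Beside that value stands a 22.3 kcal/mol barrier above the complex of the two partners, in electronic energy at ωB97M-V/def2-TZVP//B3LYP-D3(BJ)/def2-SVP in the gas phase.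

How far have the three bonds come at that saddle point? At the transition state the three forming and breaking bonds stand, on average, at 43% of their change in bond order; under 40% counts as early and over 60% as late, so it is central; the per cent of the stretch measures something else, the place on the way. Taking C4-B7 against the other two, at the transition state, C4-B7 is further along than C3-Cl9, and C4-B7 is further along than B7-Cl9 at the transition state.

Do the three bonds change together or one after the other? Along the path C4-B7 changes before C3-Cl9, and along the path B7-Cl9 lags behind C4-B7. For the two bonds at Cl9, along the path C3-Cl9 and B7-Cl9 change together. In figures, C4-B7 has made half of its change by 36% of the stretch of the path in which the bonds change, C3-Cl9 has made half of its change by 61% of that stretch, and B7-Cl9 has made half of its change by 64% of that stretch. The path has a single stage.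

The same four atoms, C3, C4, B7 and Cl9, can be read once more on the far side of the saddle point. 100% into the stretch of the path in which the bonds change, the electronic energy at B3LYP-D3(BJ)/def2-SVP in the gas phase stands at 2.0 kcal/mol below the complex of the two partners; C4-B7 is 1.56 Å long (bond order 0.95), C3-Cl9 is 1.79 Å long (0.98), B7-Cl9 is 2.60 Å long (0.14). At 100% of that stretch the path is not yet at its end: the energy there lies 7.4 kcal/mol above the minimum at the product end of the path. The calculation gives a reaction energy that comes to -9.4 kcal/mol between the minima at the two ends of the path, in electronic energy at B3LYP-D3(BJ)/def2-SVP in the gas phase.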